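Which groups sit on the reacting atoms, and on the atoms next to them? The structures as drawn settle that: `CC(=O)[N-:9][N+:4](C)=[CH2:2].CO[CH:6]=[CH2:1]>>CO[C@H:6]1[N:9](C(C)=O)[N:4](C)[CH2:2][CH2:1]1`

As drawn, from left to right, this step is a 1,3-dipolar cycloaddition of an azomethine imine to an alkene.

What does the azomethine imine carry? In `[CH2:2]=[N+:4](C)[N-:9]C(C)=O` the reacting chain runs through three atoms: C2, N4 and N9. C2 is a methylene end with two hydrogens and no other group. N4, in the middle of the chain, carries a methyl group and the formal positive charge, and a double bond joins it to C2. N9 carries the formal negative charge and an acetyl group, whose carbonyl carbon stands right next to this nitrogen.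

What does the alkene carry? In `[CH2:1]=[CH:6]OC` a double bond joins C1 to C6. C1 is again a methylene end, with two hydrogens. C6 carries one hydrogen and a methoxy group, whose oxygen is bound straight to C6.

Which atoms become bonded? The product, `CO[C@H:6]1[N:9](C(C)=O)[N:4](C)[CH2:2][CH2:1]1`, answers by its labels. Two bonds form: C2-C1 joins the methylene end of one partner to the methylene end of the other, and N9-C6 joins the acetyl-bearing nitrogen to the methoxy-bearing carbon. Two other bonds change in the same step: C2-N4 drops to a single bond, and C1-C6 drops to a single bond. No bond breaks as drawn.

What has become of the groups? Each stays on its atom: the acetyl group on N9, the methyl group on N4 and the methoxy group on C6. The two nitrogens remain bonded to each other, and both are neutral in the product, with the formal charges gone.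

What ring results? Walking from C6 through N9, N4, C2 and C1 leads back to C6, which makes a five-membered ring. It holds two neighbouring nitrogens and three carbons, two of them methylene groups. C6 is drawn with a defined configuration.

What shape does the transition state take? It is endo.

At B3LYP-D3(BJ)/def2-SVP in the gas phase: electronic energies, counted from the complex of the two partners; a bond's progress is the share made of its change in Wiberg bond order between the path's two ends. 7.1 kcal/mol up to the saddle point, -40.4 kcal/mol from end to end of the path. At the saddle point C2-C1 measures 2.13 Å (bond order 0.41) and N9-C6 measures 2.46 Å (bond order 0.20).

On the mean the two forming bonds have come 30% of their way at the saddle point; the 120 steps of its class computed alike show a median of 31%, eight of ten between 27% and 34%: this step lies inside that span. Halved at the median of their reaction energies, -37.5 kcal/mol, these steps show a median of 31% at the saddle points of the more downhill half and of 32% in the other half: in this class the two halves do not part clearly; this step is of the more downhill half. Beside two other classes computed alike, from the most downhill on, each with its median reaction energy and the median of how far the bonds have come at its saddle points: this step's own class, 120 steps: -37.5 kcal/mol, 31%; 209 steps of the kind a four-electron ring opening of a 2H-oxete: -27.6 kcal/mol, 48%; 509 steps of the kind a Cope rearrangement: -2.0 kcal/mol, 49%.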